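`[H]/N=[C:7](/C)[CH2:1]/[C:4](C(=C)C)=[N:2]/O`

Study notes on one step, a carbon moving from carbon to nitrogen. What sits where on the reactant: C7 carries a methyl group and an imine nitrogen with its hydrogen, and it is tied to the methylene carbon C1. C1 is joined to C4. C4 bears an isopropenyl group and is double-bonded to the oxime nitrogen N2, and N2 carries the hydroxyl group. The reaction as drawn is `[H]/N=[C:7](/C)[CH2:1]/[C:4](C(=C)C)=[N:2]/O>>[H]/N=[C:7](/C)[N:2](O)[C:4](C(=C)C)=[CH2:1]`.

Reading across the arrow: N2-C7 forms and C7-C1 breaks. In the drawn structures C4-C1 rises to a double bond and N2-C4 drops to a single bond. On the right, N2 holds three neighbours: the hydroxyl oxygen, C4 and C7. C7 keeps its methyl group and its imine nitrogen, C4 keeps the isopropenyl group, and C1 is now a terminal methylene. The reacting atoms C7, C1, C4 and N2 form a ring of four atoms at the transition state.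

Now the forecast from the structures alone. The forecaster pictured C7 migrating across the C1-C4-N2 unit. It reasoned that the migrating carbon could not bond to both termini at once with good overlap. The forecaster thought that the plain C7-C1 single bond would carry no special weakening and that breaking it would dominate the cost. The forecaster reasoned that the imine carbon would bring some help because its nitrogen lone pair and double bond could stabilise a partly cationic or radical-like migrating centre. N2 should be a reasonably good nucleophilic terminus. The forecaster concluded that the barrier would be that of a forbidden-type shift softened by the imine carbon.

On the sequence, the forecaster expected the bond being lost to run ahead of the bond being made: C7-C1 would be largely broken at the saddle point while N2-C7 would still be stretched. The forecaster reasoned that trading the oxime double bond for a conjugated carbon-carbon double bond would be roughly balanced, so the transition state should sit near the middle of the path. The forecaster argued that the path should run as a single stage because only one bond would break and one would form, both under way at the saddle.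

Now the path itself, from the reactant end. For the energies from here on: barriers are counted from the minimum at the reactant end of the path; unless something else is named they are given in electronic energy, in the gas phase, at B3LYP-D3(BJ)/def2-SVP. Also for these notes, charges are IAO charges and bond orders are Wiberg bond orders in the IAO basis.

What to watch are the two bonds at the migrating carbon C7. 26% into the stretch of the path in which the bonds change, the electronic energy at B3LYP-D3(BJ)/def2-SVP in the gas phase stands at 48.2 kcal/mol above the minimum at the reactant end of the path; N2-C7 is 1.92 Å long (bond order 0.27), C7-C1 is 1.78 Å long (0.82).

Next question: where is the saddle point? The transition state lies at 44% of the stretch of the path in which the bonds change. The saddle point carries a 63.4 kcal/mol barrier in electronic energy above the minimum at the reactant end of the path at B3LYP-D3(BJ)/def2-SVP in the gas phase. Beside it comes a 67.3 kcal/mol barrier in electronic energy above the minimum at the reactant end of the path at ωB97M-V/def2-TZVP//B3LYP-D3(BJ)/def2-SVP in the gas phase. Then the height: the blind forecast of 40.0 kcal/mol for the barrier in electronic energy above the minimum at the reactant end of the path at B3LYP-D3(BJ)/def2-SVP in the gas phase lies 23.4 kcal/mol under the calculated value. For the place of the saddle point, the blind forecast that the transition state would be central holds: judged by how far the bond changes have come, the transition state is central.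

How do the two bonds at C7 compare in their progress? At the transition state, N2-C7 and C7-C1 are about equally far along. N2-C7 reaches half of its change at 43% of the stretch of the path in which the bonds change, and C7-C1 reaches half of its change at 43% of that stretch. On the sequence of the pair, the blind forecast that C7-C1 would change before N2-C7 along the path stays open: the calculation does not settle it. The forecast that the path would run in one stage holds: the path runs in one stage.

Past the saddle point, look at the same two bonds again. 51% into the stretch of the path in which the bonds change, the electronic energy at B3LYP-D3(BJ)/def2-SVP in the gas phase stands at 61.1 kcal/mol above the minimum at the reactant end of the path; N2-C7 is 1.69 Å long (bond order 0.69), C7-C1 is 2.13 Å long (0.32). The point at 51% of that stretch is not the path's end: its energy stands 53.1 kcal/mol above the minimum at the product end of the path. The calculation gives a reaction energy of 8.0 kcal/mol in electronic energy between the minima at the two ends of the path at B3LYP-D3(BJ)/def2-SVP in the gas phase. At this level, the step is more uphill than the roughly balanced trade that the forecaster expected.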